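The bonds to make and the bonds to break can be read off the labels in this drawing: `CC[C:3]#[N+:8][CH2-:2].CC(C)(C)[C:7]#[CH:4]>>CC[C:3]1=[N:8][CH2:2][C:7](C(C)(C)C)=[CH:4]1`. The step drawn here, read from left to right, is a 1,3-dipolar cycloaddition of a nitrile ylide to an alkyne.

C3-C4 and C2-C7 are the two new bonds on the product side, and each is drawn as a single bond. No bond of the left side is gone altogether on the right. C4-C7, the triple bond of the alkyne, is a double bond in the product, and the triple bond between C3 and N8 is drawn there as a double bond. The left side holds two molecules. In the nitrile ylide, three atoms stand in a chain: C3 carries an ethyl group, N8 carries the formal positive charge, and C2 carries two hydrogens and the formal negative charge. The alkyne has one hydrogen on C4 and a tert-butyl group on C7. The right side holds one molecule, neutral and with no formal charges. It is a five-membered ring of four carbons and one nitrogen. Starting at C3, the ring atoms run N8, C2, C7, C4, and the new double bonds lie at the C3 end toward N8 and between C7 and C4.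

All energies are electronic energies in the gas phase; reaction energies are differences between the separate, relaxed molecules of the two sides; both levels are run on one set of geometries, from B3LYP-D3(BJ)/def2-SVP. From B3LYP/def2-SVP to B3LYP-D3(BJ)/def2-SVP this step's reaction energy goes from -85.9 kcal/mol to -93.2 kcal/mol; that is a shift of -7.3 kcal/mol. Within the class, over 296 counted steps, the shift has a median of -7.3 kcal/mol, eight of ten from -9.4 kcal/mol to -5.8 kcal/mol; this step, one of those counted, lies inside that span. For a further step of this class, the class's rule gives its reaction energy at B3LYP-D3(BJ)/def2-SVP as the one at B3LYP/def2-SVP less 7.3 kcal/mol; the margin is 2.1 kcal/mol, that span's farthest reach from its median; the margin tells how well the one level can stand in for the other in this class, not how accurate either is. On this step -85.9 kcal/mol less 7.3 kcal/mol gives -93.2 kcal/mol, which is the value computed at B3LYP-D3(BJ)/def2-SVP to the tenth.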